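Exam question: follow the step `C/[N+:9]([CH2-:3])=[CH:6]/C.C[C:4](CC#N)=[CH2:1]>>C[N:9]1[CH2:3][CH2:1][C@@:4](C)(CC#N)[C@@H:6]1C` along its path, from the reactant end to the product end, and say where its transition state lies and how high it stands.

At the reactant end of the path stand the two partners, `C/[N+:9]([CH2-:3])=[CH:6]/C` and `C[C:4](CC#N)=[CH2:1]`. The dipole carries the positive charge on N9, which also bears a methyl group and is double-bonded to C6 and single-bonded to C3. C3 is a methylene carbon with the negative charge, and C6 bears one hydrogen and a methyl group. The alkene has a double bond between C1, a terminal methylene carbon, and C4, which bears a methyl group and a cyanomethyl group.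

The step drawn here, read from left to right, is a 1,3-dipolar cycloaddition of an azomethine ylide to an alkene.

C3 and C6 are the two ends of the dipole, and C1 and C4 are the two ends of the alkene double bond. Read from the drawing, C6-C4 and C3-C1 are the two new bonds. C6-N9 drops to a single bond, and C4-C1 drops to a single bond. The product `C[C@@H:6]1[N:9](C)[CH2:3][CH2:1][C@@:4]1(C)CC#N` holds a five-membered ring of N9, C3, C1, C4 and C6, with a methyl group on N9, a methyl group on C6, and a methyl group and the cyanomethyl group on C4. Both C4 and C6 are stereocentres in it.

To follow the path, a word on terms: here the level is B3LYP-D3(BJ)/def2-SVP in the gas phase, energies are told in electronic energy and a barrier is measured from the complex of the two partners, save where something else is named. Further, by bond order is meant the Wiberg bond order in the IAO basis.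

The atoms to watch are C6 and C4 on one side and C3 and C1 on the other. In the calculation, at 25% of the stretch of the path in which the bonds change, the electronic energy at B3LYP-D3(BJ)/def2-SVP in the gas phase is 5.0 kcal/mol above the complex of the two partners, with C6-C4 at 2.63 Å (bond order 0.16), C3-C1 at 2.55 Å (0.20).

Where does the transition state lie? The transition state lies at 36% of the stretch of the path in which the bonds change.

How high is the transition state? The calculation gives a barrier of 6.0 kcal/mol at B3LYP-D3(BJ)/def2-SVP in the gas phase, in electronic energy, above the complex of the two partners, beside a barrier of 8.1 kcal/mol at ωB97M-V/def2-TZVP//B3LYP-D3(BJ)/def2-SVP in the gas phase, in electronic energy, above the complex of the two partners.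

How far have the two forming bonds come at the transition state? At the transition state the two forming bonds stand, on average, at 27% of their change in bond order; under 40% counts as early and over 60% as late, so it is early; the per cent of the stretch measures something else, the place on the way. The path runs in one stage.

The bonds to look at are again C6-C4 and C3-C1. Along the computed path, at 98% of the stretch of the path in which the bonds change, the electronic energy at B3LYP-D3(BJ)/def2-SVP in the gas phase is 42.4 kcal/mol below the complex of the two partners, with C6-C4 at 1.73 Å (bond order 0.89), C3-C1 at 1.61 Å (0.96). At 98% of that stretch the path is not yet at its end: the energy there lies 15.4 kcal/mol above the minimum at the product end of the path. The step has a reaction energy of -57.8 kcal/mol at B3LYP-D3(BJ)/def2-SVP in the gas phase, in electronic energy, between the minima at the two ends of the path.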